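`[N-:4]=[N+:9]=[O:3].CC(=O)c1ccc([C:1]#[C:8]C)cc1`

Note to self, start from the ring: at the saddle point the reacting atoms form a ring of five, O3, N9, N4, C8 and C1, and everything that matters in this step happens inside it. Here is the step as drawn: `[N-:4]=[N+:9]=[O:3].CC(=O)c1ccc([C:1]#[C:8]C)cc1>>CC(=O)c1ccc(-[c:1]2[o:3][n:9][n:4][c:8]2C)cc1`. The step drawn here, read from left to right, is a 1,3-dipolar cycloaddition of nitrous oxide to an alkyne.

Reading the left side: the chain N4, N9, O3 has its formal negative charge on N4 and its formal positive charge on N9. The other molecule holds the triple bond C1-C8, with an acetylphenyl group on C1 and a methyl group on C8. Reading the right side: O3 is bonded to C1, and N4 is bonded to C8. So two bonds form, O3-C1 and N4-C8, and the chain and the triple bond end up as parts of one closed ring. The acetylphenyl and methyl groups stay on their carbons.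

The saddle point and the minima on both sides were optimised at B3LYP-D3(BJ)/def2-SVP. Every other level here is a single point on those structures. So the open questions are these. How high is the barrier at the geometry's own level? What does each other level give for the same saddle point? And how far is each of those numbers from the first one?

Unless the sentence names something else, read every energy as electronic energy at B3LYP-D3(BJ)/def2-SVP in the gas phase and every barrier as measured from the complex of the two partners. Start with the structures as they were optimised: the calculation finds a 29.0 kcal/mol barrier above the complex of the two partners, in electronic energy at B3LYP-D3(BJ)/def2-SVP in the gas phase. Now take the level that keeps the functional and changes the basis set. That single point comes to a 30.8 kcal/mol barrier above the complex of the two partners, in electronic energy at B3LYP-D3(BJ)/def2-TZVP//B3LYP-D3(BJ)/def2-SVP in the gas phase. Then take the level that changes both functional and basis set. Here the calculation has a 32.4 kcal/mol barrier above the complex of the two partners, in electronic energy at M06-2X/6-31G(d)//B3LYP-D3(BJ)/def2-SVP in the gas phase.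

Now the two ends of the path, in the same order of levels. The optimised structures give a reaction energy of -38.9 kcal/mol between the minima at the two ends of the path, in electronic energy at B3LYP-D3(BJ)/def2-SVP in the gas phase. Next comes a reaction energy of -34.4 kcal/mol between the minima at the two ends of the path, in electronic energy at B3LYP-D3(BJ)/def2-TZVP//B3LYP-D3(BJ)/def2-SVP in the gas phase. The third entry is a reaction energy of -46.1 kcal/mol between the minima at the two ends of the path, in electronic energy at M06-2X/6-31G(d)//B3LYP-D3(BJ)/def2-SVP in the gas phase.

Back to the barrier, and to the gap from the geometry's own level, again in the same order. For the basis set change, in electronic energy in the gas phase, the change from B3LYP-D3(BJ)/def2-SVP to B3LYP-D3(BJ)/def2-TZVP//B3LYP-D3(BJ)/def2-SVP raises the barrier, counted from the complex of the two partners, by 1.8 kcal/mol. For the change of both, in electronic energy in the gas phase, the change from B3LYP-D3(BJ)/def2-SVP to M06-2X/6-31G(d)//B3LYP-D3(BJ)/def2-SVP raises the barrier, counted from the complex of the two partners, by 3.4 kcal/mol.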